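`C1(NS(c2cccc(c2)C(=O)N(C[CH:4]=[CH2:2])c2[c:3]cc(F)c(c2C)C)(=O)=O)(COC1)C`

B: What does it cost the radical carbon C3 to bond to C4 of the allyl group?

A: Take the step as drawn: `C1(NS(c2cccc(c2)C(=O)N(C[CH:4]=[CH2:2])c2[c:3]cc(F)c(c2C)C)(=O)=O)(COC1)C>>C1(NS(=O)(c2cccc(c2)C(N2c3c(C)c(c(c[c:3]3[C@H:4](C2)[CH2:2])F)C)=O)=O)(COC1)C`. The step is an attack of an aryl radical on an allyl group that makes a five-membered ring.

B: Which bonds change?

A: C4-C3 forms. C2-C4 drops to a single bond, and in the product C2 is a radical methylene end.

B: What sits on or next to the reacting atoms?

A: C3 is a carbon of the aryl ring. On one side it has the ring carbon that bears nitrogen, and on the other a ring carbon with a hydrogen. Further round the ring stand a fluorine and two methyl groups. The nitrogen holds the allyl group through its methylene, which is bonded to C4. The same nitrogen also carries an amide carbonyl group, which leads to a second aryl ring with a sulfonamide group. C4 bears one hydrogen and C2 bears two.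

B: How close are C4 and C3 in the transition state, and what has become of the double bond there?

A: The saddle point has a C4-C3 separation of 2.27 Å in the transition structure and a C2-C4 distance of 1.35 Å at the transition state.

B: And on either side of that picture?

A: For comparison, there is a C2-C4 distance of 1.32 Å at the path's reactant end. The new ring carries C4-C3 of length 1.52 Å at the path's end and a C2-C4 distance of 1.48 Å at the path's product end.

B: Then the energies.

A: For these, gas-phase electronic energy is meant, counted from the minimum on the reactant side. The energies and structures were produced by OrbMol v2 (a neural network potential).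

B: So how high is the climb for C3?

A: The step faces a barrier that comes to 4.6 kcal/mol. The path was followed from a single initial conformer.

B: And where does the step finish?

A: The calculation assigns it a -31.2 kcal/mol reaction energy between the two end minima. The potential imitates ωB97M-V with def2-TZVPD.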